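Take the bonds to be made and broken by their atom labels, as drawn in `CO[C:6]1(C)[CH2:3][C:1](=O)[CH2:2]1>>CO[C:6](C)=[CH2:2].O=[C:1]=[CH2:3]`.

As drawn, from left to right, this step is a [2+2] cycloreversion of a cyclobutanone to a ketene and an alkene.

C3-C6 breaks and C2-C1 breaks. C3-C1 rises to a double bond, and C6-C2 rises to a double bond. These atoms are already bonded in the reactant, and the product side has no bond between atoms that were apart.

The reactant is a ketone with a four-membered ring. C1 is its carbonyl carbon, bonded to the methylene carbons C2 and C3. C6 is bonded to those same two methylene carbons and carries a methoxy group and a methyl group.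

On the product side, C6 and C2 make up the alkene, a methyl enol ether with its methylene end at C2. C1 and C3 make up the ketene, with the carbonyl oxygen on C1 and a methylene end at C3.

A reaction energy is the difference between the separate, relaxed molecules of the two sides; one set of geometries, optimised at B3LYP-D3(BJ)/def2-SVP, serves both levels; electronic energies in the gas phase are used throughout. From M06-2X/def2-TZVP to ωB97M-V/def2-TZVP this step's reaction energy goes from 18.6 kcal/mol to 21.1 kcal/mol: the reaction energy shifts by +2.5 kcal/mol. For this class (53 counted steps), the median shift is +2.3 kcal/mol, with eight of ten between +2.0 kcal/mol and +2.7 kcal/mol; among those counted, this step lies inside that span. On a further step of the class, the reaction energy at ωB97M-V/def2-TZVP is estimated as the one at M06-2X/def2-TZVP plus 2.3 kcal/mol, give or take 0.4 kcal/mol, as far as that span reaches from the median; what the margin covers is the shift's spread among the counted steps, not the error of either level. Worked on this step, 18.6 kcal/mol plus 2.3 kcal/mol makes 20.9 kcal/mol; at ωB97M-V/def2-TZVP the calculation gives 21.1 kcal/mol; the two values lie 0.2 kcal/mol apart, inside the margin; if the 2.3 kcal/mol is left out, the gap comes to 2.5 kcal/mol.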